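The forecaster could see the structures, the bonds that change, the level and the medium; it could see no number of the calculation. I start from the same place. I write the step down: `C[c:1]1[n:4][n:8][cH:10][n:9][n:6]1.CC[C:11]#[C:2]C>>CC[C:11]1=[C:2](C)[C@H:10]2[N:8]=[N:4][C@:1]1(C)[N:6]=[N:9]2`. The step drawn here, read from left to right, is a Diels-Alder reaction of an azine with an alkyne. Partner A is `C[c:1]1[n:4][n:8][cH:10][n:9][n:6]1`, which bears C1, N4, N6, N8, N9 and C10, and partner B is `C[C:2]#[C:11]CC`, which bears C2 and C11. The ring of partner A has six atoms, four of them nitrogen. C1 and C10 are its two carbons. C1 bears a methyl group and C10 a hydrogen. In partner B, C11 bears an ethyl group and C2 a methyl group. Two bonds form: C1-C11 and C10-C2. In the drawn product C11-C2 is a double bond, and so are N4-N8 and N6-N9.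

Now I follow the forecaster. The forecaster reasoned that the ring with its four nitrogens would want electron density and that the alkyne would supply some through its two alkyl groups. The forecaster judged neither partner to carry a strong donor or acceptor. The two new bonds should therefore form nearly in step. The forecaster expected C1-C11 to be a little longer than C10-C2 at the transition state, with the more substituted pair of carbons lagging. The forecaster reasoned that the barrier would be the ring's lost stabilisation partly offset by a favourable orbital match. The forecaster pictured a central transition state with forming bonds still long and an alkyne only partly bent.

I turn to the calculation: here the level is ωB97M-V/def2-TZVP//B3LYP-D3(BJ)/def2-SVP in the gas phase, energies are told in electronic energy and a barrier is measured from the complex of the two partners, save where something else is named. The height comes first. The climb comes out as a barrier of 26.1 kcal/mol above the complex of the two partners, in electronic energy at ωB97M-V/def2-TZVP//B3LYP-D3(BJ)/def2-SVP in the gas phase. The blind forecast of 23.0 kcal/mol for the barrier in electronic energy above the complex of the two partners at ωB97M-V/def2-TZVP//B3LYP-D3(BJ)/def2-SVP in the gas phase came out 3.1 kcal/mol too low. I fix that height and go on. For the step as a whole the calculation has a -27.4 kcal/mol reaction energy between the minima at the two ends of the path, in electronic energy at ωB97M-V/def2-TZVP//B3LYP-D3(BJ)/def2-SVP in the gas phase.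

Next I want the saddle point itself. The optimised structure has a single imaginary frequency of 416i cm-1. Along the path the bonds change in one stage. I measure one forming bond at a time. At the methyl end of the ring I read C1-C11 at 2.29 Å at the transition state. The forecast of 2.32 Å for C1-C11 came out 0.03 Å too long, which counts as a hit. The hydrogen end gives C10-C2 at 2.14 Å. The forecast of 2.20 Å for C10-C2 came out 0.06 Å too long, which counts as a hit. The product has C1-C11 at 1.52 Å at the product end of the path and C10-C2 at 1.51 Å.

Now the frontier orbitals of the separate partners. Partner B offers the HOMO of partner B at -6.7 eV at B3LYP-D3(BJ)/def2-SVP, and partner A offers the LUMO of partner A at -3.0 eV at B3LYP-D3(BJ)/def2-SVP. The gap from the HOMO of partner A to the LUMO of partner B at B3LYP-D3(BJ)/def2-SVP, 7.7 eV, is larger than the gap from the HOMO of partner B to the LUMO of partner A at B3LYP-D3(BJ)/def2-SVP, 3.7 eV.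

I need one convention for what comes next: by bond order is meant the Wiberg bond order in the IAO basis, by charge the IAO charge, at B3LYP-D3(BJ)/def2-SVP. I look at the charge on each partner. Partner B has given up 0.12 e of charge at the transition state, and partner A has taken up 0.12 e of charge at the transition state.

Then the bonds themselves. The two forming bonds show a bond order of 0.28 for C1-C11 at the transition state and a bond order of 0.33 for C10-C2. Inside the alkyne I read a bond order of 2.41 for C11-C2. Inside the ring I read a bond order of 1.59 for N6-N9 and a bond order of 1.25 for C1-N6. How far along is that? C1-C11 stands at 28% of its change in bond order, and C10-C2 stands at 33% of its change in bond order. The two forming bonds have made 31% of their change in bond order on average, with a synchronicity of 0.92 at the transition state. The blind forecast that the transition state would be central does not hold: the transition state is early.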